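`Cl[C:6]#[N+:2][O-:8].C[C:9](c1ncco1)=[O:5]>>C[C@:9]1(c2ncco2)[O:8][N:2]=[C:6](Cl)[O:5]1`

`[CH:6]#[N+:2][O-:8].C[C:9](c1ncco1)=[O:5]>>C[C@:9]1(c2ncco2)[O:8][N:2]=[CH:6][O:5]1`

Taken from left to right as drawn, each of the two reactions is a 1,3-dipolar cycloaddition of a nitrile oxide to a carbonyl group.

The same ketone stands on the left-hand side of the chloro member and of the hydrogen member: C9 is double-bonded to O5 and carries a methyl group and an oxazole ring, attached through the ring carbon between the ring nitrogen and the ring oxygen. Beside the ketone stands the nitrile oxide, in which C6 is triple-bonded to N2; N2 bears a positive formal charge, and O8, singly bonded to N2, bears a negative one. The right-hand side of each reaction is a single uncharged molecule with a new five-membered ring, which runs from C9 through O8, N2, C6 and O5 and back to C9. This ring contains two bonds absent from the left-hand side, C6-O5 and O8-C9. No link between two atoms is gone: C6-N2 drops to a double bond and O5-C9 drops to a single bond, and the two formal charges are gone. The one group that differs is the substituent on C6, a chlorine atom in the chloro member and a hydrogen atom in the hydrogen member. On both sides of each reaction this group stands directly on C6, an atom whose bonds change.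

One definition serves both members: right-hand side less left-hand side, taken between the separate, relaxed molecules of the two sides; lower means more negative or less positive, and a lower member is named only where the two differ by more than 1.0 kcal/mol; the four reaction energies are electronic energies, computed at B3LYP-D3(BJ)/def2-SVP; the same structures, those optimised in the gas phase, are used in both media. Taken in the gas phase, the reaction energy is -35.7 kcal/mol in the chloro member's case and -28.0 kcal/mol in the hydrogen member's: the chloro member is lower in reaction energy by 7.7 kcal/mol. The chloro member has a reaction energy of -32.7 kcal/mol in a conductor-like polarizable continuum model of acetonitrile, the hydrogen member one of -25.3 kcal/mol; the chloro member's reaction energy is the lower of the two, by 7.4 kcal/mol. The difference, the hydrogen member's reaction energy less the chloro member's, is itself a reaction energy: that of a formal exchange, the hydrogen member's reaction run forwards and the chloro member's run backwards. On going from the gas phase to the conductor-like model of acetonitrile the reaction energy of the chloro member shifts by +3.0 kcal/mol, the one of the hydrogen member by +2.7 kcal/mol; the difference reads +7.7 kcal/mol in the gas phase and +7.4 kcal/mol in the conductor-like model of acetonitrile and so changes by 0.3 kcal/mol. From 42 reactions of this class 42 pairs were formed and counted: a reaction energy shifts by 2.7 kcal/mol in the median, a difference by 0.4 kcal/mol (sizes only); eight in ten differences change by 0.7 kcal/mol at most; of 40 pairs with a lower member in the gas phase, that member is still the lower in the conductor-like model of acetonitrile in 37, the other one in none, and the call is too close in 3; the pairs counted for the class include this pair. For one more pair from the class, the difference in the gas phase serves as the estimate in the conductor-like model of acetonitrile, to within 0.7 kcal/mol eight times out of ten; in 37 of the 40 ranked pairs the lower member stays the same; one reaction energy alone shifts by 2.7 kcal/mol in the median, at least double the 0.4 kcal/mol of a difference; the counts compare one setting with the other and give no verdict on the continuum model. The rule, applied to this pair, misses by 0.3 kcal/mol, within the 0.7 kcal/mol allowed; the chloro member stays the lower member, in the gas phase and in the conductor-like model of acetonitrile.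

How often such an estimate holds was counted on some computed cases of the class; for further cases it may hold less often.

The gas-phase reaction energies are better taken from ωB97M-V/def2-TZVP, which on the same geometries gives -44.8 kcal/mol for the chloro member and -35.8 kcal/mol for the hydrogen member.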